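Take nothing on trust. Start at the reactant end of the path, with every bond as drawn: `COC(=O)[N-:5][N+:8](C)=[CH2:1].CCO[C:7]#[CH:3]>>CCO[C:7]1=[CH:3][CH2:1][N:8](C)[N:5]1C(=O)OC`.

As drawn, from left to right, this step is a 1,3-dipolar cycloaddition of an azomethine imine to an alkyne.

Now read the left side atom by atom. In `[CH2:1]=[N+:8](C)[N-:5]C(=O)OC`, C1 is a methylene end, double-bonded to N8. N8 bears a methyl group and the formal positive charge. N5, joined to N8, bears the formal negative charge and a carbonyl group with its methoxy group. In `[CH:3]#[C:7]OCC`, C3 and C7 share a triple bond: C3 carries a hydrogen, C7 the ethoxy group.

Then check the right side, `CCO[C:7]1=[CH:3][CH2:1][N:8](C)[N:5]1C(=O)OC`. The product holds a five-membered ring, and its formal charges are gone. Two bonds form, C1-C3 and N5-C7. C1-N8 drops to a single bond, and C3-C7, triple on the left, is drawn double in the ring. C7 keeps the ethoxy group and C3 keeps its hydrogen, while N8 keeps its methyl group and N5 its carbonyl group.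

The drawing names which atoms join. Distances and energies have to come from the calculation, and those need checking, one at a time. For what comes next, the setting, unless another is named: electronic energy, B3LYP-D3(BJ)/def2-SVP, the gas phase, with a barrier measured from the complex of the two partners. Likewise, the bond orders are of Wiberg's kind, in the IAO basis.

Look at C1 and C3, and at N5 and C7: how far apart do they stand? 2% of the way along the stretch of the path in which the bonds change, the electronic energy at B3LYP-D3(BJ)/def2-SVP in the gas phase lies 2.1 kcal/mol above the complex of the two partners; C1-C3 measures 2.62 Å (bond order 0.08), N5-C7 measures 2.82 Å (0.04).

Where does the transition state lie? The transition state is reached at 23% of the stretch of the path in which the bonds change.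

And how high is that saddle point? The saddle point carries a barrier that comes to 4.8 kcal/mol above the complex of the two partners, in electronic energy at B3LYP-D3(BJ)/def2-SVP in the gas phase. Beside it stands a barrier that comes to 7.8 kcal/mol above the complex of the two partners, in electronic energy at ωB97M-V/def2-TZVP//B3LYP-D3(BJ)/def2-SVP in the gas phase.

Is that place early or late, judged by the bonds? Early or late is judged here by the bond orders: on average the two forming bonds have come 21% of their way at the transition state (early under 40%, late over 60%), which makes it early; the place on the way, in per cent of the stretch, is a second measure.

Do C1-C3 and N5-C7 change together, or one after the other? Along the path C1-C3 changes before N5-C7.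

At what point does each of them reach half of its change? C1-C3 reaches half of its change at 33% of the stretch of the path in which the bonds change, and N5-C7 reaches half of its change at 65% of that stretch.

Back to the same two pairs of atoms, C1 with C3 and N5 with C7: what do they measure near the close of the stretch? 99% of the way along the stretch of the path in which the bonds change, the electronic energy at B3LYP-D3(BJ)/def2-SVP in the gas phase lies 49.4 kcal/mol below the complex of the two partners; C1-C3 measures 1.51 Å (bond order 1.01), N5-C7 measures 1.59 Å (0.90).

Note that at 99% of that stretch the path is not yet at its end: the energy there lies 16.8 kcal/mol above the minimum at the product end of the path. The calculation gives a reaction energy that comes to -66.2 kcal/mol between the minima at the two ends of the path, in electronic energy at B3LYP-D3(BJ)/def2-SVP in the gas phase.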